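How does a vinylic hydrogen get from carbon to nitrogen while that same carbon bonds to the atom next door? Let us put the two reactants up: `C=[CH:6]C` and `N=[C:2]=[N:7]C=O`. In the propene, C6 is the inner alkene carbon; it bears the methyl group and H6. In the partner, C2 is the carbon held between two cumulated double bonds, and N7 is the nitrogen that bears the formyl group. The product is one molecule, `[H]/N=[C:2](/[NH:7]C=O)[C:6](=C)C`.

We read the changes off the drawings. C2-C6 forms. N7-H6 forms. C6-H6 breaks. N7-C2 drops to a single bond. The alkene of the propene is drawn unchanged on both sides. The reacting atoms C2, C6, H6 and N7 close a ring of four atoms at the saddle point. What we want to know is how the three forming and breaking bonds share the work there.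

The RGD1 data set reports no path followed from this saddle point at a DFT level; it assigned the saddle point to this reaction with a trained classifier. The saddle point and the energies are the set's: electronic energies at B3LYP-D3/TZVP in the gas phase, each side as the set optimised it, each molecule on its own. Ours, at B3LYP-D3(BJ)/def2-SVP on the set's geometries, are the bond orders (Wiberg, IAO basis) and the IAO charges.

What do the distances look like? The optimised structure has 1.66 Å for C2-C6 and 1.61 Å for N7-H6 and 1.23 Å for C6-H6 at the transition state. Which of the two new bonds has come further? Here C2-C6 is further along than N7-H6 at the transition state, and in shares, C2-C6 stands at 72% of its change in bond order at the transition state, while N7-H6 stands at 25% of its change in bond order. And the bond to hydrogen that carbon gives up? For that one, C6-H6 stands at 44% of its change in bond order. How even is the whole picture? We find a synchronicity of 0.73 at the transition state, and the transition state is central.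

Now the height. The calculation gives a barrier above the separate reactants that comes to 58.0 kcal/mol. Next comes a reaction energy of -27.2 kcal/mol. For the way back, there is a reverse barrier of 85.2 kcal/mol above the product.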